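Start with the groups as you see them drawn in this reaction: `O=[S@:2]1[CH2:6][C:9](c2c(F)c(F)c(F)c(F)c2F)=[CH:5][CH2:7][O:1]1>>O=[S:2]=[O:1].Fc1c(F)c(F)c([C:9](=[CH2:6])[CH:5]=[CH2:7])c(F)c1F`. As drawn, from left to right, this step is a retro-hetero-Diels-Alder loss of sulfur dioxide from a sultine to a diene. What do you see on the ring of the reactant? It is a six-membered ring of S2, C6, C9, C5, C7 and O1. Sulfur S2 carries one oxygen outside the ring, joined by a double bond, and it is drawn with a defined configuration. Inside the ring, S2 has C6 on one side and O1 on the other, so the sulfur has a carbon neighbour and an oxygen neighbour. C6 is a methylene group between S2 and C9. C9 is the one ring atom with a carbon substituent: a pentafluorophenyl group, with fluorine on all five free positions of the aryl ring. C9 is joined by a double bond to C5, which bears one hydrogen. C7 is a second methylene group, between C5 and O1.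

Which bonds change? Two bonds break: C6-S2 and C7-O1. C6-C9 rises to a double bond, C5-C7 rises to a double bond, and O1-S2 rises to a double bond, while C9-C5 drops to a single bond. What comes out? Two molecules: sulfur dioxide, in which S2 bears two doubly bonded oxygens, and an open-chain diene with methylene ends at C6 and C7 and the pentafluorophenyl group on C9. At the saddle point the reacting atoms form a ring of six atoms, and the transition state is endo. The geometries come from B3LYP-D3(BJ)/def2-SVP; the barriers, electronic energies in the gas phase, count from the reactant at its lowest located minimum. This step's barrier reads 21.1 kcal/mol at B3LYP-D3(BJ)/def2-SVP and 25.7 kcal/mol at ωB97M-V/def2-TZVP, a move by +4.6 kcal/mol. Eight of ten of the 82 steps of its class computed alike show a move between +3.5 kcal/mol and +8.0 kcal/mol, with a median of +5.3 kcal/mol: this step lies inside that span. For a next step of this class computed alike: add the class's median to the barrier at B3LYP-D3(BJ)/def2-SVP and allow for 2.7 kcal/mol: in eight of ten or more of these steps the sum lay that near the barrier at ωB97M-V/def2-TZVP. This step's own sum, 26.4 kcal/mol, misses its barrier at ωB97M-V/def2-TZVP by 0.7 kcal/mol: within the allowance; without the median added the miss is 4.6 kcal/mol; this step is one of the 82 steps counted.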